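Start with what the drawing shows. In `CCO[CH2:4]/[CH:2]=[CH:6]\[CH:5]=[CH2:8]` the carbon C4 carries an ethoxy group, the hydrogen H4 and the vinylic carbon C2. From C2 the chain runs through C6 and C5 to the terminal methylene carbon C8, with double bonds drawn at C2-C6 and C5-C8. In `CCO/[CH:4]=[CH:2]/[CH:6]=[CH:5]\[CH3:8]` the hydrogen sits on C8. Reading one drawing against the other, H4-C4 breaks and H4-C8 forms. C4-C2 rises to a double bond and C6-C5 rises to a double bond, while C2-C6 drops to a single bond and C5-C8 drops to a single bond. The oxygen now stands directly on a double bond.

How high is the saddle point of this hydrogen shift? Before any figure can be trusted, one has to know what is being counted and from where. The convention is this: barriers are counted from the reactant at its lowest located minimum; unless something else is named they are given in electronic energy, in the gas phase, at ωB97M-V/def2-TZVP//B3LYP-D3(BJ)/def2-SVP.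

Under that convention the transfer of H4 costs a barrier of 34.9 kcal/mol in electronic energy above the reactant at its lowest located minimum at ωB97M-V/def2-TZVP//B3LYP-D3(BJ)/def2-SVP in the gas phase.

Is that the only figure that can be called the barrier? What does the vibrational ground state do to it? With that correction the calculation gives a barrier of 32.0 kcal/mol in electronic energy with zero-point energy above the reactant at its lowest located minimum at ωB97M-V/def2-TZVP//B3LYP-D3(BJ)/def2-SVP in the gas phase.

What comes next on the ladder? The enthalpy of activation is the difference in heat content between the saddle point and the reactant, thermal terms included. For this step it comes out as a barrier of 31.3 kcal/mol in enthalpy above the reactant at its lowest located minimum at ωB97M-V/def2-TZVP//B3LYP-D3(BJ)/def2-SVP in the gas phase.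

And the free energy? The harmonic treatment yields a barrier of 33.1 kcal/mol in free energy (harmonic, 1 atm) above the reactant at its lowest located minimum at ωB97M-V/def2-TZVP//B3LYP-D3(BJ)/def2-SVP in the gas phase.

Does the choice of functional and basis set matter on fixed geometries? Side by side, the barrier in electronic energy above the reactant at its lowest located minimum in the gas phase, always with the saddle point and the minima on both sides as optimised at B3LYP-D3(BJ)/def2-SVP, comes to 30.7 kcal/mol at B3LYP-D3(BJ)/def2-SVP, 32.5 kcal/mol at B3LYP-D3(BJ)/def2-TZVP, 34.9 kcal/mol at M06-2X/def2-TZVP, 28.7 kcal/mol at PBE0-D3(BJ)/def2-SVP and 34.9 kcal/mol at ωB97M-V/def2-TZVP. Taking the geometry's own level as reference, set against B3LYP-D3(BJ)/def2-SVP, B3LYP-D3(BJ)/def2-TZVP//B3LYP-D3(BJ)/def2-SVP raises the barrier, counted from the reactant at its lowest located minimum, by 1.8 kcal/mol, both in electronic energy in the gas phase. In the same comparison, set against B3LYP-D3(BJ)/def2-SVP, M06-2X/def2-TZVP//B3LYP-D3(BJ)/def2-SVP raises the barrier, counted from the reactant at its lowest located minimum, by 4.2 kcal/mol, both in electronic energy in the gas phase. For the remaining functional, set against B3LYP-D3(BJ)/def2-SVP, PBE0-D3(BJ)/def2-SVP//B3LYP-D3(BJ)/def2-SVP lowers the barrier, counted from the reactant at its lowest located minimum, by 2.0 kcal/mol, both in electronic energy in the gas phase.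

One question on the kind of energy is still open: what is left once the soft vibrations are treated separately and the standard state is changed? The shift of H4 from C4 to C8 then has a barrier of 32.9 kcal/mol in free energy (low modes after Grimme, 1 M) above the reactant at its lowest located minimum at ωB97M-V/def2-TZVP//B3LYP-D3(BJ)/def2-SVP in the gas phase.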